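`FC(F)(F)[C:4]([CH:6]=[C:3]=[O:2])=[O:10].FC(F)(F)[C:9]#[CH:5]>>FC(F)(F)[c:4]1[cH:6][c:3](=[O:2])[cH:5][c:9](C(F)(F)F)[o:10]1`

`CC(C)O[C:4](=[O:10])[CH:6]=[C:3]=[O:2].FC(F)(F)[C:9]#[CH:5]>>CC(C)O[c:4]1[o:10][c:9](C(F)(F)F)[cH:5][c:3](=[O:2])[cH:6]1`

The two reactions drawn here belong to one class: read from left to right, each is a [4+2] cycloaddition of an alpha-oxoketene with an alkyne to a 4H-pyran-4-one.

The single change between the two structures is the group on C4 of the alpha-oxoketene: a trifluoromethyl group in the trifluoromethyl member, and an isopropoxy group, joined to C4 through its oxygen, in the isopropoxy member. In each alpha-oxoketene, C4 carries the carbonyl oxygen O10 and is joined by a single bond to C6, which bears one hydrogen and opens the ketene unit of C6, C3 and O2. The four atoms O10, C4, C6 and C3 form the chain that adds across the alkyne. The partner in both members is the same terminal alkyne: C5 carries the hydrogen, C9 carries a trifluoromethyl group, and a triple bond joins the two. Two bonds form: O10-C9 and C3-C5. No bond breaks as drawn. The remaining changes in the drawing are changes of bond order: O10-C4 drops to a single bond, C6-C3 drops to a single bond, C4-C6 rises to a double bond, and the triple bond C9-C5 becomes a double bond. O2 stays on C3 as a carbonyl oxygen outside the ring. The varied group sits on an atom that forms no new bond: C4 stands next to O10, one end of O10-C9. Each product is a six-membered ring with one oxygen atom. The ring runs through O10, C4, C6, C3, C5 and C9, and C6 and C5 each carry one hydrogen. The product of the trifluoromethyl member has trifluoromethyl groups on C4 and C9; the product of the isopropoxy member has the isopropoxy group on C4 and a trifluoromethyl group on C9.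

The geometries come from B3LYP-D3(BJ)/def2-SVP for both levels; gaps of 1.0 kcal/mol or less are left uncalled; the kind of energy and the medium stay the same throughout: electronic energy, in the gas phase; the two barriers have the same kind of zero: the separated molecules.

The barriers at B3LYP-D3(BJ)/def2-SVP are 14.8 kcal/mol for the trifluoromethyl member and 16.7 kcal/mol for the isopropoxy member: the two lie 1.9 kcal/mol apart, and the trifluoromethyl member has the lower barrier.

At B3LYP-D3(BJ)/def2-TZVP the calculation gives 19.1 kcal/mol for the trifluoromethyl member and 21.8 kcal/mol for the isopropoxy member; the gap is 2.7 kcal/mol, and the lower barrier is the trifluoromethyl member's.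

The change from B3LYP-D3(BJ)/def2-SVP to B3LYP-D3(BJ)/def2-TZVP moves the trifluoromethyl member's barrier by +4.3 kcal/mol and the isopropoxy member's by +5.1 kcal/mol: the gap (the isopropoxy member's barrier less the trifluoromethyl member's) goes from +1.9 kcal/mol to +2.7 kcal/mol and so moves by 0.8 kcal/mol.

With 299 pairs of 216 reactions of this class counted, a barrier's move has a median size of 3.6 kcal/mol, a gap's move one of 0.3 kcal/mol, and eight of ten gaps move by no more than 0.6 kcal/mol; counted over the 196 pairs whose gap is called at B3LYP-D3(BJ)/def2-SVP: the same order at B3LYP-D3(BJ)/def2-TZVP in 179, the other order in none, too close to call in 17; this pair is one of those counted.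

Turning to a further pair of the class, the gap at B3LYP-D3(BJ)/def2-TZVP is estimated as the gap at B3LYP-D3(BJ)/def2-SVP, plus or minus 0.6 kcal/mol in eight cases of ten; a single barrier is another matter: its median move, 3.6 kcal/mol, is at least twice the gap's, 0.3 kcal/mol; what is counted is what the change of level does to a pair's gap, not the error of either level.

With 0.8 kcal/mol, the move of this pair's gap lies beyond the allowance of 0.6 kcal/mol; the pair's order holds: the trifluoromethyl member has the lower barrier at B3LYP-D3(BJ)/def2-SVP and at B3LYP-D3(BJ)/def2-TZVP.

How often such an estimate holds was counted on some computed cases of the class; for further cases it may hold less often.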